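The drawing comes first: `O(CC1CCC1)c1c(OCC)[c:7](nc2c1cc(F)cc2)[O-:6].[CH3:5][Cl:2]>>C1(COc2c3cc(ccc3n[c:7](c2OCC)[O:6][CH3:5])F)CCC1.[Cl-:2]`. I look at the reacting atoms. O6 carries the formal negative charge and is bonded to C7. C7 is a ring carbon between the ring nitrogen and the carbon with the ethoxy group. The fluorine and the cyclobutylmethoxy group sit on other ring carbons. C5 is a methyl carbon, with three hydrogens and Cl2 on it. In kind, the step is an SN2 attack on an alkyl halide by an aryloxide. I count the changes. One bond forms and one breaks. O6-C5 forms. C5-Cl2 breaks. In the product O6 bears the methyl group and Cl2 is a chloride ion.

Now the expectation. The forecaster pictured O6 attacking C5 from the back side and chloride leaving opposite. It reasoned that the charge on O6 would spread over C7, the ring nitrogen and the fused rings. It expected O6 to behave like a phenoxide or a somewhat weaker nucleophile. The forecaster thought that much of that spread would have to be given up at the saddle point. So it expected a barrier clearly above that for methoxide and somewhat above chloride exchange on chloromethane. The forecaster expected the step to release energy moderately. It concluded that the transition state should be close to central. It expected C5-Cl2 to be stretched there and O6-C5 to be well above its final length.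

I need the lengths now. The calculation returns C5-Cl2 at 1.81 Å at the path's reactant end and an O6-C5 distance of 1.45 Å at the path's product end. The optimised saddle point shows O6-C5 measuring 1.99 Å and C5-Cl2 at 2.27 Å at the transition state. The forecast of 1.95 Å for O6-C5 came out 0.04 Å too short. On the breaking bond, the guess of 2.15 Å for C5-Cl2 ended up 0.12 Å too short.

How far has each bond changed? GFN2-xTB supplied both the charges and the Wiberg bond orders. The transition state carries a bond order of 0.37 for O6-C5 at the saddle point and a bond order of 0.50 for C5-Cl2. I also check C7-O6 and find a bond order of 1.38 for C7-O6. Which partner gives electrons? The substrate has given up charge at the saddle point, and the chloromethane has taken up charge at the transition state.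

That settles the structure for me. One question remains: how high is the step? For the energy, energies are gas-phase electronic energy, counted from the complex of the two partners, unless noted. The source of the structures and energies is OrbMol v2 (a neural network potential). This step has a 17.2 kcal/mol barrier. The blind forecast of 19.0 kcal/mol for the barrier ended up 1.8 kcal/mol too high. The barrier comes from a single initial conformer. The potential imitates ωB97M-V with def2-TZVPD.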